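`N#CCC[C@:6]1([Cl:1])[N:4]=[N:8]1`

The reacting carbon C6 carries a chlorine atom, Cl1, and a chain of two methylene groups that ends in a cyano group; its two remaining bonds run to the nitrogen atoms N4 and N8, and it bears no hydrogen. The reaction as drawn is `N#CCC[C@:6]1([Cl:1])[N:4]=[N:8]1>>N#CCC[C:6][Cl:1].[N:4]#[N:8]`. As drawn, from left to right, this step is a loss of dinitrogen from a diazirine to a carbene. The reactant `N#CCC[C:6]1([Cl:1])[N:4]=[N:8]1` holds a three-membered ring of one carbon and two nitrogen atoms, with a double bond between the two nitrogen atoms of the ring. Of its three nitrogen atoms, N4 and N8 lie in the ring, and the third belongs to the cyano group. No atom in the drawing carries a formal charge, on either side of the arrow. Two bonds break, C6-N4 and C6-N8, and both belong to the ring. No new bond between separate atoms is drawn, and one molecule on the left stands against two on the right. N4 and N8 stay bonded to each other and leave as `N#N`, where the double bond of the ring is drawn as a triple bond. The other fragment is `N#CCC[C:6][Cl:1]`, in which C6 has lost its ring and has two neighbours, Cl1 and the adjacent methylene carbon. The two methylene groups and the cyano group are drawn alike on both sides of the arrow, and none of their bonds stands among those that change. B3LYP-D3(BJ)/def2-SVP, gas phase, for energies, geometries and harmonic frequencies alike; in this class one molecule passes through the saddle point, and both barriers count from the reactant at its lowest located minimum. Added here is the change in zero-point energy, the energy that a molecule's vibrations keep even at absolute zero. A correction of -2.3 kcal/mol leads from 33.4 kcal/mol in electronic energy to 31.1 kcal/mol with zero-point energy. Over 53 counted reactions of the class: a median of -2.0 kcal/mol, -2.4 kcal/mol to -1.7 kcal/mol for four in five. A margin of 0.4 kcal/mol around the electronic barrier less 2.0 kcal/mol took in at least four in five of these reactions: keep it for a further reaction. 33.4 kcal/mol less 2.0 kcal/mol leaves 31.4 kcal/mol; computed: 31.1 kcal/mol; the gap, 0.3 kcal/mol, lies inside the margin.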